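Which bonds have to be made and broken, named by their atom labels, in `C/[CH:8]=[N:3]/[CH:4](C)C>>C[C-:8]=[N+:3]=[C:4](C)C.[H][H]`?

The steps classed with this one are steps that start from one molecule, taken from two public data sets and computed anew; they share one pattern of bonds with it: a hydrogen-hydrogen bond forms, two carbon-hydrogen bonds break and a carbon-nitrogen single bond becomes a double bond. Membership goes by the changing bonds and by which of them share an atom, not by what else the molecule bears; the largest member has 7 non-hydrogen atoms.

What does the starting molecule hold at its reacting atoms? `C/[CH:8]=[N:3]/[CH:4](C)C` is an imine: C8 is double-bonded to N3, and N3 is single-bonded to C4. C8 bears a methyl group and the hydrogen H8. C4 bears two methyl groups and the hydrogen H4. N3 bears no hydrogen, and C8 and C4 stand on either side of it.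

Which bonds change, and between which atoms? C8-H8 breaks and C4-H4 breaks, one at each carbon bonded to N3. H8 and H4 stand on different carbons, and H8-H4 forms as a new bond between them. C4-N3, a single bond in the imine, rises to a double bond.

What is new in the products? One product is `[H][H]`, the hydrogen molecule made of H8 and H4. The other is `C[C-:8]=[N+:3]=[C:4](C)C`, with no hydrogen on C4 or C8. C4 now has two methyl groups and N3 as its neighbours, and C8 has one methyl group, N3 and a formal negative charge. N3 carries a formal positive charge and a double bond to each carbon.

In this class one molecule passes through the saddle point; level, geometries and harmonic frequencies: B3LYP-D3(BJ)/def2-SVP, gas phase; both barriers count from the minimum at the reactant end of the path. Zero-point energy is what a molecule's vibrations keep at absolute zero; a barrier takes in its change from starting point to saddle point. This step's barrier: 69.5 kcal/mol in electronic energy, 63.7 kcal/mol with zero-point energy; the correction is -5.8 kcal/mol. 40 steps of the class are counted: their median correction is -6.0 kcal/mol, and four of five run from -6.4 kcal/mol to -5.3 kcal/mol; this step's correction lies inside that range. The rule to carry over: electronic barrier less 6.0 kcal/mol gives the barrier with zero-point energy, within 0.7 kcal/mol for at least four in five counted steps. The rule's answer for this step is 63.5 kcal/mol, the calculated barrier 63.7 kcal/mol; they part by 0.2 kcal/mol: inside the margin. With the geometries unchanged, a better level, ωB97M-V/def2-TZVP, gives this step an electronic barrier of 77.4 kcal/mol.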